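Right, the structures. `C/[C:4](=[CH:3]/[CH-:9][N+:1](c1ccncc1)=[CH2:5])[CH3:6]>>C[C:4](/[CH:3]=[CH:9]\[N:1](c1ccncc1)[CH3:5])=[CH2:6]`

N1 carries a pyridine ring, the methylene end C5 and the carbon C9. N1 has the formal positive charge and C9 the formal negative one. C9 is joined to C3, and C3 is double-bonded to C4. C4 bears two methyl groups. One of them is C6, and H6 sits on C6. That is the whole left side.

Now the right side. C5 is a methyl group on N1 and holds the former H6. C6 is a methylene end on C4. Both formal charges are gone. I commit to the bond changes. H6-C6 breaks and H6-C5 forms. C6-C4 rises to a double bond and C3-C9 rises to a double bond. C4-C3 drops to a single bond and N1-C5 drops to a single bond.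

As drawn, from left to right, this step is a [1,6] shift of hydrogen from a methyl group, cis to the dipole on the far carbon of the vinyl group, to the methylene end of a vinyl azomethine ylide, giving an N-methyl-1-aminodiene.

Next, where the energies stand. The saddle point and the minima on both sides were optimised at B3LYP-D3(BJ)/def2-SVP. Every other level here is a single point on those structures. What does each of those levels do to the barrier? How high is the barrier at each one? What is the energy of the whole step at each one? I need the convention before any number. Unless something else is named, an energy here is an electronic energy at B3LYP-D3(BJ)/def2-SVP in the gas phase and a barrier is counted from the reactant at its lowest located minimum.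

I take the shifts before the barriers. Three levels share one functional and differ in basis set, and I go through them one basis set after another. I begin with the first basis set: going from B3LYP-D3(BJ)/def2-SVP to M06-2X/6-31G(d)//B3LYP-D3(BJ)/def2-SVP, in electronic energy in the gas phase, moves the barrier, counted from the reactant at its lowest located minimum, by 0.1 kcal/mol: the two values count as about the same. On to the second basis set: going from B3LYP-D3(BJ)/def2-SVP to M06-2X/6-311+G(d,p)//B3LYP-D3(BJ)/def2-SVP, in electronic energy in the gas phase, raises the barrier, counted from the reactant at its lowest located minimum, by 1.5 kcal/mol. Then the third: going from B3LYP-D3(BJ)/def2-SVP to M06-2X/def2-TZVP//B3LYP-D3(BJ)/def2-SVP, in electronic energy in the gas phase, raises the barrier, counted from the reactant at its lowest located minimum, by 2.3 kcal/mol. Now a different functional: going from B3LYP-D3(BJ)/def2-SVP to PBE0-D3(BJ)/def2-SVP//B3LYP-D3(BJ)/def2-SVP, in electronic energy in the gas phase, lowers the barrier, counted from the reactant at its lowest located minimum, by 1.7 kcal/mol. One level remains: going from B3LYP-D3(BJ)/def2-SVP to ωB97X-D/6-311+G(d,p)//B3LYP-D3(BJ)/def2-SVP, in electronic energy in the gas phase, moves the barrier, counted from the reactant at its lowest located minimum, by 0.6 kcal/mol: the two values count as about the same.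

Those are shifts. Now the barriers, in the same order. I anchor on the geometry's own level, where the calculation gives a 3.5 kcal/mol barrier at B3LYP-D3(BJ)/def2-SVP in the gas phase, in electronic energy, above the reactant at its lowest located minimum. The first single point yields a 3.4 kcal/mol barrier at M06-2X/6-31G(d)//B3LYP-D3(BJ)/def2-SVP in the gas phase, in electronic energy, above the reactant at its lowest located minimum. Next comes a 5.0 kcal/mol barrier at M06-2X/6-311+G(d,p)//B3LYP-D3(BJ)/def2-SVP in the gas phase, in electronic energy, above the reactant at its lowest located minimum. The third basis set brings a 5.8 kcal/mol barrier at M06-2X/def2-TZVP//B3LYP-D3(BJ)/def2-SVP in the gas phase, in electronic energy, above the reactant at its lowest located minimum. The step then shows a 1.8 kcal/mol barrier at PBE0-D3(BJ)/def2-SVP//B3LYP-D3(BJ)/def2-SVP in the gas phase, in electronic energy, above the reactant at its lowest located minimum. I close the row with a 4.1 kcal/mol barrier at ωB97X-D/6-311+G(d,p)//B3LYP-D3(BJ)/def2-SVP in the gas phase, in electronic energy, above the reactant at its lowest located minimum.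

Now the far end of the path, the diene with its N-methyl group, in the same order again. The computed step starts from a reaction energy of -27.8 kcal/mol at B3LYP-D3(BJ)/def2-SVP in the gas phase, in electronic energy, between the reactant and the product, each at its lowest located minimum. The first single point has a reaction energy of -33.3 kcal/mol at M06-2X/6-31G(d)//B3LYP-D3(BJ)/def2-SVP in the gas phase, in electronic energy, between the reactant and the product, each at its lowest located minimum. Next comes a reaction energy of -32.8 kcal/mol at M06-2X/6-311+G(d,p)//B3LYP-D3(BJ)/def2-SVP in the gas phase, in electronic energy, between the reactant and the product, each at its lowest located minimum. After it I write down a reaction energy of -32.3 kcal/mol at M06-2X/def2-TZVP//B3LYP-D3(BJ)/def2-SVP in the gas phase, in electronic energy, between the reactant and the product, each at its lowest located minimum. The step then shows a reaction energy of -28.5 kcal/mol at PBE0-D3(BJ)/def2-SVP//B3LYP-D3(BJ)/def2-SVP in the gas phase, in electronic energy, between the reactant and the product, each at its lowest located minimum. I finish with a reaction energy of -32.8 kcal/mol at ωB97X-D/6-311+G(d,p)//B3LYP-D3(BJ)/def2-SVP in the gas phase, in electronic energy, between the reactant and the product, each at its lowest located minimum.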